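I look at two drawings: `C[CH:1]=[CH2:2].C[C-:11]=[N+:13]=[O:7]>>C[C:11]1=[N:13][O:7][CH:1](C)[CH2:2]1` and `CN1[CH:12]2[N:10]=[C:6](N)[C:3]12N>>Cn1[cH:12][n:10][c:6](N)[c:3]1N`. Which barrier is the higher, that of propene adding to a nitrile oxide or that of a fused bicycle opening to an imidazole, in electronic energy and in free energy, and how wide is the gap in each?

I start with the first reaction. One partner is propene, `C[CH:1]=[CH2:2]`. It is a three-carbon alkene. C1 is the inner alkene carbon and bears the methyl group and one hydrogen. C2 is the methylene end. The other partner is `C[C-:11]=[N+:13]=[O:7]`, a nitrile oxide with a methyl group on its carbon. As drawn, C11 carries the negative formal charge and N13 the positive one. N13 stands in the middle, doubly bonded to C11 on one side and to O7 on the other. The chain C11, N13, O7 is three atoms long. The alkene brings two atoms. I count five atoms, and they make a ring.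

Now the bonds. C2-C11 forms. C1-O7 forms. Two bonds form and none breaks. C1-C2 drops to a single bond. O7-N13 drops to a single bond. C11 and N13 are drawn with a double bond on both sides of the arrow, and I leave it alone. The product is `C[C:11]1=[N:13][O:7][CH:1](C)[CH2:2]1`. It is a five-membered ring holding one oxygen and one nitrogen next to each other. O7 is bonded to C1, the carbon with the methyl group. C2 is a ring methylene next to C11. C11 keeps its own methyl group. The formal charges are gone. What is new: a ring, a carbon-carbon bond, a carbon-oxygen bond, and one molecule where there were two.

I turn to the second reaction. The starting molecule is `CN1[CH:12]2[N:10]=[C:6](N)[C:3]12N`. It is one molecule with two small rings fused along one bond. The methyl-bearing nitrogen, C12 and C3 make a three-membered ring. C12, N10, C6 and C3 make a four-membered ring. The shared edge is C3-C12, and C3-C12 breaks. C12 bears one hydrogen. C3 bears an amino group and has no hydrogen. C6 bears the other amino group and is doubly bonded to N10. One bond breaks and none forms. With the shared edge gone, the two small rings merge into one. Its members are the methylated nitrogen, C12, N10, C6 and C3, five atoms. C3-C6 gains double-bond character. C12-N10 gains double-bond character. C6-N10 loses double-bond character. The product is `Cn1[cH:12][n:10][c:6](N)[c:3]1N`, an imidazole with a methyl group on one nitrogen and amino groups on two neighbouring carbons. Every atom keeps its substituents. No atom leaves, no atom arrives. What is new: one five-membered ring in place of two small ones.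

Now alike and unlike. Both end in a five-membered ring with nitrogen in it. Both end as one molecule. Both leave every hydrogen where it was. The cycloaddition builds its ring from two open-chain partners by making bonds. The ring opening cuts a bond inside a molecule already cyclic. One ring holds oxygen, the other holds two nitrogens. One has formal charges at the start, the other has none. One bears methyl groups alone, the other bears amino groups too.

Counting what goes in, the first reaction starts from two molecules, the second reaction from one; in neither is a hydrogen among the atoms whose bonds form or break. The level is ωB97M-V/def2-TZVP on geometries from B3LYP-D3(BJ)/def2-SVP in the gas phase throughout; the first reaction's barriers are counted from the separated molecules, the second's from the minimum at the reactant end of the path. Zero-point and thermal terms come from a frequency calculation at B3LYP-D3(BJ)/def2-SVP, at 298.15 K. The first reaction's barrier in kcal/mol: electronic energy 13.7; with zero-point energy 14.7; enthalpy 14.0; free energy (harmonic, 1 atm) 25.5; free energy (low modes after Grimme, 1 M) 23.9. For the second reaction, in kcal/mol: 27.1 in electronic energy, 25.5 with zero-point energy, 25.3 as an enthalpy, 25.7 as a free energy (harmonic, 1 atm), 25.7 as a free energy (low modes after Grimme, 1 M). At 298.15 K a move of the standard state from 1 atm to 1 M takes 1.9 kcal/mol (RT ln 24.46) off a free-energy barrier where two molecules become one saddle point, as in the first reaction; where one species goes in, as in the second reaction, it changes nothing. What is left of the last step once the standard state is set aside, +0.3 in the first reaction and 0.0 kcal/mol in the second, is the low modes' treatment after Grimme.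

Back to my question on the cycloaddition and the ring opening: the second reaction's barrier is the higher in both: by 13.4 kcal/mol in electronic energy and by 1.8 kcal/mol in free energy (low modes after Grimme, 1 M), a gap narrower by 11.6 kcal/mol. For the bicycle and for the pair of propene and nitrile oxide, adding zero-point energy moves the second reaction's barrier by -1.6 and the first reaction's by +1.0 kcal/mol: the second reaction's step is the lower by 2.6 kcal/mol. Two molecules go in on one side and one on the other, and going from enthalpy to free energy (harmonic, 1 atm) moves the first reaction's barrier by +11.5 and the second reaction's by +0.4 kcal/mol: the first reaction's step is the higher by 11.1 kcal/mol. Propene and the nitrile oxide are one structure at the saddle point, joined along C2-C11 and C1-O7, the bonds that form: of the first reaction's step of +11.5 kcal/mol from enthalpy to free energy (harmonic, 1 atm), translation gives +10.6, rotation +4.3, the vibrations -3.4 kcal/mol. The bicycle is one molecule and is still one structure at its saddle point, where C3-C12 breaks; the second reaction: translation 0.0, rotation 0.0, vibrations +0.4 kcal/mol: together the step of +0.4 kcal/mol from enthalpy to free energy (harmonic, 1 atm). Side by side, translation and rotation, the motion of whole molecules, move the first reaction's barrier by +14.9 and the second reaction's by 0.0 kcal/mol: in the first reaction the vibrations give back a part of what the lost motion costs. With propene and the nitrile oxide on one side and the lone bicycle on the other, as in 100 of 100 pairs of this kind, the reaction from two molecules has the higher step from enthalpy to free energy. Two molecules that move and turn freely become one structure at the saddle point; motions of whole molecules become vibrations, entropy is lost, and at 298.15 K that loss raises the free-energy barrier.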